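`O=[C:9]=[C:1](F)F.CC[C:8]#[C:2]Cl`

Two new carbon-carbon bonds have to be made, C1-C2 and C9-C8, and nothing has to break outright. C1-C9 drops to a single bond. C8-C2 is drawn as a triple bond on the left and as a double bond on the right. The reaction as drawn is `O=[C:9]=[C:1](F)F.CC[C:8]#[C:2]Cl>>CC[C:8]1=[C:2](Cl)[C:1](F)(F)[C:9]1=O`.

The left side holds two molecules. In `O=[C:9]=[C:1](F)F`, C9 carries the oxygen and C1 carries both fluorine atoms. In `CC[C:8]#[C:2]Cl`, C2 carries the chlorine and C8 carries the ethyl group. The right side is `CC[C:8]1=[C:2](Cl)[C:1](F)(F)[C:9]1=O`, a molecule with a four-membered ring. Reading round that ring gives C9, C1, C2, C8 and back to C9. The carbon with the two fluorine atoms is joined to the carbon with the chlorine, and the carbon with the oxygen is joined to the carbon with the ethyl group, so the ring closes.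

The step drawn here, read from left to right, is a [2+2] cycloaddition of a ketene with an alkyne to a cyclobutenone.

Two pairs of atoms are to be followed from the reactant end of the path to the product end: C9 with C8, and C1 with C2. Unless something else is named, barriers are counted from the complex of the two partners and given in electronic energy, in the gas phase, at B3LYP-D3(BJ)/def2-SVP. Charges are IAO charges and bond orders are Wiberg bond orders in the IAO basis.

Where does the transition state lie? The transition state lies at 15% of the stretch of the path in which the bonds change.

C9 and C8 are the pair to look at in this place, and then C1 and C2. The point at 15% of the stretch of the path in which the bonds change has an electronic energy at B3LYP-D3(BJ)/def2-SVP in the gas phase of 7.5 kcal/mol above the complex of the two partners, with 2.84 Å for C1-C2 (bond order 0.07), 1.95 Å for C9-C8 (0.36).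

How high is the barrier? The calculation finds a barrier of 7.5 kcal/mol at B3LYP-D3(BJ)/def2-SVP in the gas phase, in electronic energy, above the complex of the two partners. Beside it stands a barrier of 10.7 kcal/mol at ωB97M-V/def2-TZVP//B3LYP-D3(BJ)/def2-SVP in the gas phase, in electronic energy, above the complex of the two partners.

How far have the bond changes come at the transition state? Judged by how far the bond changes have come at the transition state, 21% on average (under 40% early, over 60% late), the transition state is early; the per cent of the stretch says where it lies on the way, which is another measure.

Which of the two new bonds has come further at that saddle point? At the transition state, C1-C2 is less advanced than C9-C8.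

Do C1-C2 and C9-C8 change together, or one after the other? Along the path C1-C2 lags behind C9-C8. C9-C8 reaches half of its change at 19% of the stretch of the path in which the bonds change, and C1-C2 reaches half of its change at 62% of that stretch. The path runs in two stages through a single transition state, with no minimum between them.

C1 and C2 are the atoms to watch at the next point. The point at 50% of the stretch of the path in which the bonds change has an electronic energy at B3LYP-D3(BJ)/def2-SVP in the gas phase of 0.9 kcal/mol below the complex of the two partners, with 2.43 Å for C1-C2 (bond order 0.35), 1.55 Å for C9-C8 (0.81). At 50% of that stretch the path is not yet at its end: the energy there lies 74.0 kcal/mol above the minimum at the product end of the path. The calculation gives a reaction energy of -74.9 kcal/mol at B3LYP-D3(BJ)/def2-SVP in the gas phase, in electronic energy, between the minima at the two ends of the path.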